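`C/[CH:8]=[CH:6]/[CH:5]=[CH:9]/C#N.N#C[C:7]#[C:4]C#N`

Do C8-C7 and C9-C4 have to be made in `C/[CH:8]=[CH:6]/[CH:5]=[CH:9]/C#N.N#C[C:7]#[C:4]C#N>>C[C@@H:8]1[CH:6]=[CH:5][C@H:9](C#N)[C:4](C#N)=[C:7]1C#N`, and which bonds are gone on the other side?

The step drawn here, read from left to right, is a Diels-Alder reaction with an alkyne as the dienophile.

Yes, C8-C7 and C9-C4 are the two new bonds, and nothing else forms. No pair of atoms bonded on the left stands apart on the right: what goes is multiple-bond character. The left side has two molecules. The diene `C/[CH:8]=[CH:6]/[CH:5]=[CH:9]/C#N` is an open chain whose four diene carbons run C8, C6, C5, C9, with double bonds C8-C6 and C5-C9, both drawn trans. The alkyne `N#C[C:7]#[C:4]C#N` has its triple bond between C7 and C4. The right side has one molecule, `C[C@@H:8]1[CH:6]=[CH:5][C@H:9](C#N)[C:4](C#N)=[C:7]1C#N`, a six-membered carbon ring that runs C8, C6, C5, C9, C4, C7. C8-C6 drops to a single bond, and so does C5-C9. C6-C5 rises to a double bond. C7-C4 is triple on the left and double on the right. At the ends of the diene, C8 carries a methyl group and C9 a cyano group, each beside one hydrogen. Each alkyne carbon, C7 and C4, carries a cyano group. In the product, C8 and C9 are both stereocentres, with their configurations as drawn.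

Throughout this class two molecules become one; the geometries, the harmonic frequencies and the energies all come from one level, B3LYP-D3(BJ)/def2-SVP in the gas phase; each reaction energy is the difference between the separate, relaxed molecules of the two sides: what the product side has, less what the reactant side has; free energies are for ideal gases at 298.15 K, each species at 1 atm. A correction of +16.1 kcal/mol leads from this step's reaction energy of -53.4 kcal/mol in electronic energy to -37.3 kcal/mol in free energy. By itself the entropy term is +13.1 kcal/mol: of two molecules' translation and rotation only one molecule's is left in the product; zero-point energy and thermal enthalpy make up the other +3.0 kcal/mol of the correction. Across all classes, over 22,021 computed steps in which two molecules become one (none larger than 28 non-hydrogen atoms), +18.1 kcal/mol is the median correction, and from +16.1 kcal/mol to +19.7 kcal/mol lie four in five; for a step whose class is not counted, that gives: electronic reaction energy plus 18.1 kcal/mol, margin 2.0 kcal/mol. That margin comes from the classes counted, most of them cycloadditions, and does not hold for every class: many steps that join two molecules add only about 15 kcal/mol. Set apart as this class, 121 counted steps show a median correction of +16.6 kcal/mol, with +15.6 kcal/mol to +19.0 kcal/mol for four in five; the step told here stands inside that range. The class's rule gives a further step's reaction energy in free energy as its electronic reaction energy plus 16.6 kcal/mol, give or take 2.4 kcal/mol, as far as that range reaches from the median; the two margins come from how far the corrections scatter; the error of the level itself is in neither. For this step the count of molecules alone leads to -35.3 kcal/mol, the calculation to -37.3 kcal/mol: a gap of 2.0 kcal/mol, inside the count's margin of 2.0 kcal/mol. With the class known, -53.4 kcal/mol plus 16.6 kcal/mol comes to -36.8 kcal/mol, which leaves 0.5 kcal/mol to the computed -37.3 kcal/mol, inside the class's margin of 2.4 kcal/mol; on this step the class's rule is the closer of the two.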